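The bonds that have to be broken in `COC[C:6]1=[CH:7][C@H:2](c2ccccc2)[S:4](=O)(=O)[CH2:3]1>>COC[C:6](/[CH:7]=[CH:2]/c1ccccc1)=[CH2:3].O=[S:4]=O` are C2-S4 and C3-S4. The step drawn here, read from left to right, is a cheletropic loss of sulfur dioxide from a 3-sulfolene to a diene. The reactant `COC[C:6]1=[CH:7][C@H:2](c2ccccc2)[S:4](=O)(=O)[CH2:3]1` is a five-membered ring of four carbons and one sulfur. Going round it, S4 is bonded to C2, C2 to C7, C7 to C6, C6 to C3, and C3 back to S4. The sulfur S4 carries two oxygens, each drawn with a double bond. C2 is a stereocentre and bears one hydrogen and a phenyl group. C7 bears one hydrogen and is joined to C6 by the double bond of the ring. C6 bears a methoxymethyl group, and C3 is a ring methylene with two hydrogens. Two molecules stand on the product side. One is sulfur dioxide, `O=[S:4]=O`, which consists of S4 and the two oxygens it carried in the ring. The other is the open-chain diene `[CH2:3]=[C:6](/[CH:7]=[CH:2]/c1ccccc1)COC`, whose four-carbon backbone runs C3, C6, C7, C2. No pair of atoms that is apart in the reactant becomes bonded in it. C2-C7 rises to a double bond, and C6-C3 rises to a double bond. C7-C6 drops to a single bond. C3 is now the methylene end of the diene, and the phenyl group stands at the other end, on C2. The new C2-C7 double bond is drawn trans, with the phenyl group on C2 and C6 on C7 at opposite sides, and the stereocentre at C2 is gone. All energies are electronic energies in the gas phase; only the level of the energy changes: the geometries are those of B3LYP-D3(BJ)/def2-SVP; each reaction energy is taken between the separate, relaxed molecules of the two sides. This step's reaction energy reads 7.2 kcal/mol at B3LYP-D3(BJ)/def2-SVP and 10.3 kcal/mol at B3LYP-D3(BJ)/def2-TZVP: the reaction energy shifts by +3.1 kcal/mol. Among the 493 steps counted for this class, the shift has a median of +4.1 kcal/mol, eight of ten from +2.3 kcal/mol to +5.6 kcal/mol; this step is among those counted and lies inside that span. As to a further step of the class, the class's rule gives its reaction energy at B3LYP-D3(BJ)/def2-TZVP as the one at B3LYP-D3(BJ)/def2-SVP plus 4.1 kcal/mol; the margin is 1.8 kcal/mol, as far as that span reaches from the median; the margin is on the shift between the two levels alone, not on how accurate either level is. On this step: 7.2 kcal/mol plus 4.1 kcal/mol gives 11.3 kcal/mol; the calculation at B3LYP-D3(BJ)/def2-TZVP has 10.3 kcal/mol, 1.0 kcal/mol away, inside the margin.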